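Question: for the ring closure `C[C:5]([C:6](O)=[O:3])=[C:9](O)O>>C[C:5]1=[C:6](O)[O:3][C:9]1(O)O`, how high is the barrier at each of the levels applied to it, and how does it move when the level is changed?

Answer. Start from the reactant `C[C:5]([C:6](O)=[O:3])=[C:9](O)O`. C5 carries a methyl group and sits between two carbons. One of them is C6, the carbon of a carboxylic acid group, which bears a hydroxyl group and the carbonyl oxygen O3. The other is C9, which is drawn with a double bond to C5 and bears two hydroxyl groups. O3, two bonds away from C5, and C9, bonded directly to C5, are thus on opposite sides of it, and they are unconnected in the reactant.

In the product `C[C:5]1=[C:6](O)[O:3][C:9]1(O)O` they are joined. C9-O3 forms. C9-C5 drops to a single bond, while C6-C5 rises to a double bond, and C6-O3 drops to a single bond. C9 keeps its two hydroxyl groups and takes O3 as a third oxygen neighbour; C6 keeps its hydroxyl group. No atom leaves and no hydrogen moves. At the saddle point the reacting atoms O3, C6, C5 and C9 form a ring of four atoms.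

What remains open is the height of the climb, and how the figure depends on the level that supplies it. What does each level give for the barrier? What does each give for the reaction energy? By how much does the barrier move against the geometry's own level?

First the convention: the level is B3LYP-D3(BJ)/def2-SVP in the gas phase and the energies are given in electronic energy, unless something else is named; a barrier is counted from the minimum at the reactant end of the path.

For the barriers, keeping the structures of the saddle point and of the minima on both sides as B3LYP-D3(BJ)/def2-SVP gave them, the barrier in electronic energy above the minimum at the reactant end of the path in the gas phase is 57.1 kcal/mol at B3LYP-D3(BJ)/def2-SVP, 56.4 kcal/mol at B3LYP/def2-SVP, 54.5 kcal/mol at M06-2X/def2-TZVP and 52.3 kcal/mol at ωB97M-V/def2-TZVP.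

The reaction energies come next, in the same order of levels. At the geometry's own level the calculation gives a 54.9 kcal/mol reaction energy in electronic energy between the minima at the two ends of the path at B3LYP-D3(BJ)/def2-SVP in the gas phase. Next it gives a 53.9 kcal/mol reaction energy in electronic energy between the minima at the two ends of the path at B3LYP/def2-SVP//B3LYP-D3(BJ)/def2-SVP in the gas phase. The third value is a 48.2 kcal/mol reaction energy in electronic energy between the minima at the two ends of the path at M06-2X/def2-TZVP//B3LYP-D3(BJ)/def2-SVP in the gas phase. The fourth is a 47.9 kcal/mol reaction energy in electronic energy between the minima at the two ends of the path at ωB97M-V/def2-TZVP//B3LYP-D3(BJ)/def2-SVP in the gas phase.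

Now the shifts of the barrier. According to the calculation, going from B3LYP-D3(BJ)/def2-SVP to B3LYP/def2-SVP//B3LYP-D3(BJ)/def2-SVP, in electronic energy in the gas phase, moves the barrier, counted from the minimum at the reactant end of the path, by 0.6 kcal/mol, which counts as about the same. For the next level, going from B3LYP-D3(BJ)/def2-SVP to M06-2X/def2-TZVP//B3LYP-D3(BJ)/def2-SVP, in electronic energy in the gas phase, lowers the barrier, counted from the minimum at the reactant end of the path, by 2.5 kcal/mol. Finally, going from B3LYP-D3(BJ)/def2-SVP to ωB97M-V/def2-TZVP//B3LYP-D3(BJ)/def2-SVP, in electronic energy in the gas phase, lowers the barrier, counted from the minimum at the reactant end of the path, by 4.7 kcal/mol.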